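The step as drawn: `C[C:6]([CH3:8])=[CH:2][CH-:3][N+:7]#[C:5]c1ccccc1F>>C[C:6](=[CH2:8])/[CH:2]=[CH:3]\[N:7]=[CH:5]\c1ccccc1F`. C5 carries a fluorophenyl ring, with the fluorine ortho to the point of attachment, and has no hydrogen; its other neighbour is N7, joined to it by a triple bond and bearing the formal plus charge. Next along sits C3, with one hydrogen and the formal minus charge, then C2, also with one hydrogen and double-bonded to C6. C6 holds two methyl groups, and one of them, C8, supplies H8. As drawn, from left to right, this step is a [1,6] shift of hydrogen from a methyl group, cis to the dipole on the far carbon of the vinyl group, to the nitrile carbon of a C-vinyl nitrile ylide, giving a 2-azatriene. The H8-C8 bond breaks and the H8-C5 bond forms. C8-C6 rises to a double bond, C6-C2 drops to a single bond and C2-C3 rises to a double bond, while the carbon-nitrogen triple bond of the reactant is drawn double in the product. That product is neutral as drawn: C8 is now a methylene end on C6, C5 bears the former H8 beside its ring, and C6 and N7 stand cis across the new C2-C3 double bond. Electronic energies in the gas phase, barriers from the reactant at its lowest located minimum; both levels on geometries from B3LYP-D3(BJ)/def2-SVP. From B3LYP-D3(BJ)/def2-SVP to B3LYP-D3(BJ)/def2-TZVP this step's barrier goes from 12.3 kcal/mol to 13.9 kcal/mol: by +1.6 kcal/mol. In its class the 166 steps computed alike have a median move of +1.4 kcal/mol; the middle eight tenths reach from +1.1 kcal/mol to +1.7 kcal/mol: this step lies inside that span. For a next step computed alike, put the B3LYP-D3(BJ)/def2-TZVP barrier at the B3LYP-D3(BJ)/def2-SVP barrier plus the class's median, allowance 0.3 kcal/mol: in eight of ten cases or more a counted step stayed within the allowance. The bare distance between this step's two barriers is 1.6 kcal/mol; the sum with the median, 13.7 kcal/mol, is 0.2 kcal/mol off, within the allowance. This step is one of the 166 steps counted.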